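On the left of `C[C:1]#[N+:8][CH2-:3].CCC[C:7]#[C:2]C>>CCC[C:7]1=[C:2](C)[C:1](C)=[N:8][CH2:3]1`, a methyl group stands on C1, while C3 carries two hydrogens and no carbon substituent. The drawing places a formal positive charge on N8, which lies between C1 and C3, and a formal negative charge on C3. As drawn, from left to right, this step is a 1,3-dipolar cycloaddition of a nitrile ylide to an alkyne. In this molecule a triple bond joins C1 to N8, and a single bond joins N8 to the methylene end C3. The partner is an internal alkyne, whose triple bond links C2, bearing a methyl group, to C7, bearing a propyl group. Two bonds form: C1-C2 joins the two methyl-bearing carbons, and C3-C7 joins the methylene end to the propyl-bearing alkyne carbon. C2-C7, a triple bond in the alkyne, is a double bond in the product. The carbon-nitrogen triple bond of the other reactant likewise appears as a double bond there. The product is a five-membered ring of C1, C2, C7, C3 and N8, and it carries no formal charge. Barriers are told in electronic energy, at B3LYP-D3(BJ)/def2-SVP; barriers are heights above the separated molecules; no structure was relaxed in a solvent model: each such model acts on the gas-phase geometries as they are. This step's barrier is 8.8 kcal/mol in the gas phase and 9.8 kcal/mol in a conductor-like polarizable continuum model of toluene, a shift of +1.0 kcal/mol with the change of medium. Taking the 305 counted steps of the class together, the barrier shifts by a median of +1.0 kcal/mol, in eight of ten steps by +0.6 kcal/mol to +1.4 kcal/mol; this step belongs to those counted and lies within that span. When a further step of the class is taken up, add 1.0 kcal/mol to the value in the gas phase, and the result estimates that step's barrier in the conductor-like model of toluene; the margin that goes with the estimate is 0.4 kcal/mol (so far does the span reach from its median); the margin takes up the spread of the shift: how near a continuum model comes to a real solvent is another matter. For the step at hand, 8.8 kcal/mol plus 1.0 kcal/mol gives 9.8 kcal/mol, the very value computed in the conductor-like model of toluene, to the tenth; had nothing been added, 1.0 kcal/mol would lie between the two.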